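In `c1ccc([C:8](=[CH2:7])/[CH:11]=[CH:5]\[CH:6]=[CH:1]/[CH3:4])nc1>>c1ccc(/[C:8]([CH3:7])=[CH:11]/[CH:5]=[CH:6]\[CH:1]=[CH2:4])nc1`, the H4-C4 bond breaks and the H4-C7 bond forms, which carries H4 from one end of a seven-carbon chain to the other. The reactant is a conjugated triene bearing a pyridine ring. Its chain runs C7, C8, C11, C5, C6, C1, C4, with double and single bonds alternating from the methylene end at C7. C4, at the other end, is a methyl carbon, and H4 is one of its three hydrogens. C11, C5, C6 and C1 each bear one hydrogen and no other group. The chain's substituent stands on C8, the atom next to C7, which receives H4: it is the pyridine ring, attached through the ring carbon adjacent to its nitrogen. In the same step, C8-C7, C5-C11 and C1-C6 each drop to a single bond. C11-C8, C6-C5 and C4-C1 each rise to a double bond. In the product, C7 is a methyl carbon bearing the former H4, and C4 is a methylene end. This reaction's class has a card (a summary in numbers, counted over reactions of one class), which rests on 38 reactions of our own computing; each is, as drawn, a [1,7]-sigmatropic hydrogen shift; they all start from a hepta-1,3,5-triene; of each the card counts the path that forms the new double bonds in the (E) and (Z) forms. What changes across the card's reactions: the group on the carbon next to the far end carbon of Z,Z-hepta-1,3,5-triene; apart from that they are drawn alike. All energies here are electronic, at ωB97M-V/def2-TZVP//B3LYP-D3(BJ)/def2-SVP in the gas phase, and a barrier is measured from the minimum at the reactant end of the path. With 23.5 kcal/mol as their median, eight of ten of the card's barriers fall between 22.1 kcal/mol and 24.2 kcal/mol. The card's test on itself: each member is left out in turn and given the median of the others; the mean absolute error is 0.9 kcal/mol, and 97% of the estimates lie within two kcal/mol. The estimate for this reaction is 23.4 kcal/mol: the median of the members beside it. This reaction's calculated barrier is 23.7 kcal/mol. The range of eight in ten of the card's barriers has this one inside it. At 0.3 kcal/mol too low, the estimate's miss is smaller than the card's mean error of 0.9 kcal/mol. At the saddle point, H4-C7 spans 1.36 Å to 1.39 Å over the card's middle eight tenths, is estimated at 1.37 Å and calculated at 1.36 Å; H4-C4 spans 1.35 Å to 1.37 Å over the card's middle eight tenths, is estimated at 1.36 Å and calculated at 1.36 Å.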